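Start with the bonds that have to be made and broken, named by their atom labels, and read them off this reaction: `Br[C:2]([CH:3]=[CH2:5])=[CH2:8].O=C1OCC[C:7]1=[CH2:4]>>O=C1OCC[C@:7]12[CH2:5][CH:3]=[C:2](Br)[CH2:8][CH2:4]2`. The step drawn here, read from left to right, is a Diels-Alder reaction. Which bonds have to be made? Two new bonds form, C5-C7 and C8-C4. Which bonds have to change? C5-C3 drops to a single bond, C2-C8 drops to a single bond, and C7-C4 drops to a single bond, while C3-C2 rises to a double bond.

What are you looking at? The diene, `[CH2:5]=[CH:3][C:2](=[CH2:8])Br`, is a four-carbon chain with methylene ends at C5 and C8. Bromine sits on the inner carbon C2, and hydrogen sits on the inner carbon C3. Its partner, `[CH2:4]=[C:7]1CCOC1=O`, is a five-membered lactone. C7 is the ring carbon next to the carbonyl group, and it carries the methylene C4 by a double bond. At the saddle point the reacting atoms form a ring of six atoms, and its shape is exo. What is new in the product, `O=C1OCC[C@:7]12[CH2:5][CH:3]=[C:2](Br)[CH2:8][CH2:4]2`? It has a six-membered carbon ring that shares C7 with the lactone, and C7 now bears four carbons.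

Measured from the separated molecules, the two barriers share one level, B3LYP-D3(BJ)/def2-SVP in the gas phase, which also gave geometries and harmonic frequencies; in this class two molecules meet at the saddle point. The energy that vibrations keep at absolute zero, the zero-point energy, differs between starting point and saddle point: that difference is added to the electronic barrier. This step has an electronic barrier of 9.5 kcal/mol; with zero-point energy it stands at 11.3 kcal/mol: a correction of +1.8 kcal/mol. 3,922 steps of the class are counted: their median correction is +1.7 kcal/mol, and four of five run from +1.3 kcal/mol to +2.1 kcal/mol; this step's correction lies inside that range. With 1.7 kcal/mol added, the electronic barrier met the barrier with zero-point energy within 0.4 kcal/mol in at least four of five counted steps; the same serves for a further step of the class. Tried on this step: 9.5 kcal/mol and 1.7 kcal/mol add up to 11.2 kcal/mol; the calculation gives 11.3 kcal/mol: 0.1 kcal/mol off, inside the margin.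

How often such an estimate holds was counted on some computed cases of the class; for further cases it may hold less often.

B3LYP-D3(BJ)/def2-SVP puts this step's electronic barrier too low: on the same geometries ωB97M-V/def2-TZVP gives 16.6 kcal/mol.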